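A: Here is the step as drawn: `C1C(CCC(C1)=C([C:1](=O)[O-:8])C)c1ccccc1.[CH2:6]([Br:4])C=C>>c1(ccccc1)C1CCC(=C([C:1](=O)[O:8][CH2:6]C=C)C)CC1.[Br-:4]`. In the allyl bromide, C6 is a methylene carbon that bears Br4 and has a vinyl group next to it. In the substrate, O8 is the charged oxygen of a carboxylate on C1. C1 is attached to an alkene carbon that bears a methyl group and is double-bonded to a ring carrying a phenyl group.

B: Which bonds have to change?

A: O8-C6 forms and C6-Br4 breaks. As drawn, the step is a halide displacement at carbon by a carboxylate.

B: What would one expect from the structures alone?

A: The forecaster judged the carboxylate to be a moderate nucleophile, since its charge would be shared over two oxygens. The conjugated alkylidene group should lower its basicity slightly. The vinyl group should help by stabilising the transition state. A primary C6 should be open to attack. Bromide should leave well, and the forecaster reasoned that this would make the transition state somewhat early to central. The forecaster expected a stretched carbon-bromine bond and a long forming carbon-oxygen bond there. The forecaster inferred a figure for the barrier from these same features.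

B: How long are those two bonds at the saddle point?

A: The optimised structure has 2.10 Å for O8-C6 and 2.43 Å for C6-Br4 in the transition structure. The forecast of 2.03 Å for O8-C6 was 0.07 Å too short. On the breaking bond, the forecast of 2.31 Å for C6-Br4 proved 0.12 Å too short.

B: What should those lengths be read against?

A: The outer pictures carry C6-Br4 at 1.98 Å in the path's first minimum and O8-C6 at 1.45 Å at the end of the path.

B: And the geometry around C6?

A: The saddle point has an angle O8-C6-Br4 of 168° at the transition state.

B: What do the bond orders say?

A: GFN2-xTB gave charges and Wiberg bond orders. The computed structure has O8-C6 with a bond order of 0.28 at the saddle point and C6-Br4 with a bond order of 0.49. On the carboxylate, the calculation finds C1-O8 with a bond order of 1.39.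

B: Which partner gives electrons?

A: The substrate has given up charge at the saddle point, and the allyl bromide has taken up charge at the saddle point.

B: What is the barrier?

A: Energies are gas-phase free energy (Grimme's treatment of low modes, at 298 K and 1 atm), measured from the complex of the two partners, except where stated. Both energies and geometries stem from OrbMol v2 (a neural network potential). The climb comes out as an 11.8 kcal/mol barrier. The blind forecast of 11.0 kcal/mol for the barrier came out 0.8 kcal/mol too low. A single initial conformer lies behind the barrier. The potential approximates ωB97M-V in def2-TZVPD.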